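Let us begin with what the forecaster could see, and with what it could not. It had the structures, the bonds that change, the level and the medium in front of it; it had no number of the calculation. So we put the same thing on the board: `[CH2:1]=[N+:5]=[N-:2].C1COC([C:6]#[CH:4])O1>>C1COC([C:6]2=[CH:4][CH2:1][N:5]=[N:2]2)O1`.

As drawn, from left to right, this step is a 1,3-dipolar cycloaddition of a diazo compound to an alkyne.

Partner A is `[CH2:1]=[N+:5]=[N-:2]`, which bears C1, N2 and N5, and partner B is `[CH:4]#[C:6]C1OCCO1`, which bears C4 and C6.

Let us read the drawing slowly. Partner A is a row of three atoms, with C1 at one end, N2 at the other and N5 in the middle. N5 carries the positive formal charge and N2 the negative one. In partner B a triple bond joins C4 to C6. C4 carries a hydrogen, and C6 carries a five-membered ring with two oxygens in it. C1-C4 forms and N2-C6 forms, so a ring of five atoms closes, made of C1, N5, N2, C6 and C4. In the product C1-N5 is drawn single, and C4-C6 and N5-N2 are both drawn double.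

Now the forecaster's reasoning. The forecaster reasoned that the acetal group on C6 would withdraw weakly and would offer no conjugation. It expected the barrier of a mildly activated alkyne. It also expected the two forming bonds to differ at the transition state. C1-C4 should be the shorter one and N2-C6 the longer one, because the forecaster pictured C1 as the better nucleophile and C4 as the more accessible and more electrophilic end of the alkyne. The forecaster reasoned that two new bonds at the cost of one pi bond in each partner would make the step strongly exothermic. It concluded that the transition state would be early, with both forming bonds still long.

Now we turn to the calculation. The path runs in one stage, and its saddle point has a single imaginary frequency of 459i cm-1. Which motion does that frequency carry? Of the stretching of the two forming bonds in the imaginary mode, C1-C4 makes up 70%.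

Let us take the distances one at a time. The optimised structure has a C1-C4 distance of 2.24 Å at the transition state.

The forecast of 2.22 Å for C1-C4 turned out 0.02 Å too short, which counts as a hit.

Across the ring, the computed geometry has an N2-C6 distance of 2.37 Å.

The forecast of 2.50 Å for N2-C6 turned out 0.13 Å too long, which counts as a hit.

For comparison, the two bonds finish with a C1-C4 distance of 1.49 Å at the product end of the path and an N2-C6 distance of 1.43 Å.

Distances alone leave us wanting a second measure, so we fix our terms on the board. The bond orders are of Wiberg's kind, in the IAO basis and the charges are IAO charges, at B3LYP-D3(BJ)/def2-SVP. The new bonds show C1-C4 with a bond order of 0.32 at the transition state and N2-C6 with a bond order of 0.23. The old framework shows C1-N5 with a bond order of 1.33, C4-C6 with a bond order of 2.58 and N5-N2 with a bond order of 2.31. Set against the whole path, C1-C4 has made 30% of its change in bond order, and N2-C6 has made 21% of its change in bond order. On average the two forming bonds stand at 26% of their change in bond order.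

That brings us to the look of the saddle point: the blind forecast that the transition state would be early holds: the transition state is early.

Next we look at the charges, atom by atom, each beside its starting value. On partner A we read C1 with a charge of -0.42 e at the reactant end of the path, then C1 with a charge of -0.29 e at the transition state. For its other end we read N2 with a charge of -0.16 e at the reactant end of the path, then N2 with a charge of -0.09 e at the transition state.

Now the energies go on the board. We fix the convention with one sentence: unless the sentence names something else, read every energy as electronic energy at M06-2X/def2-TZVP on geometries from B3LYP-D3(BJ)/def2-SVP in the gas phase and every barrier as measured from the complex of the two partners. The orbitals come next. Partner A has the HOMO of partner A at -6.1 eV at B3LYP-D3(BJ)/def2-SVP and the LUMO of partner A at -1.4 eV at B3LYP-D3(BJ)/def2-SVP. Partner B has the HOMO of partner B at -7.3 eV at B3LYP-D3(BJ)/def2-SVP and the LUMO of partner B at 0.6 eV at B3LYP-D3(BJ)/def2-SVP. Pairing them across the two partners, the gap from the HOMO of partner A to the LUMO of partner B at B3LYP-D3(BJ)/def2-SVP, 6.7 eV, is larger than the gap from the HOMO of partner B to the LUMO of partner A at B3LYP-D3(BJ)/def2-SVP, 5.9 eV.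

The whole step carries a -52.4 kcal/mol reaction energy at M06-2X/def2-TZVP//B3LYP-D3(BJ)/def2-SVP in the gas phase, in electronic energy, between the minima at the two ends of the path.

That leaves the climb, and here the calculation gives an 18.8 kcal/mol barrier at M06-2X/def2-TZVP//B3LYP-D3(BJ)/def2-SVP in the gas phase, in electronic energy, above the complex of the two partners.

The blind forecast of 14.0 kcal/mol for the barrier in electronic energy above the complex of the two partners at M06-2X/def2-TZVP//B3LYP-D3(BJ)/def2-SVP in the gas phase turned out 4.8 kcal/mol too low.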